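`C[CH:11]([N:9]=O)[CH:12](C)CN>>C[CH2:11][C:12](C)(CN)[N:9]=O` is the first reaction and `C/[C:3](C[C:4](=O)[OH:1])=[CH:10]/N>>C[C:3]1([CH:10](N)[OH:1])C[C:4]1=O` is the second. Which has the higher barrier, the exchange of a hydrogen and a nitroso group between two neighbouring carbons or the closure of a cyclopropanone with a hydroxyl group handed across, and does the answer look the same in electronic energy and in free energy?

Start with the first reaction. The molecule is `C[CH:11]([N:9]=O)[CH:12](C)CN`, an open chain with a nitroso group at one place and a primary amine at another. C11 carries a methyl group, one hydrogen of its own and the nitroso nitrogen N9, which is doubly bonded to oxygen. C12 is the direct neighbour of C11 and carries a methyl group, an aminomethyl group and H12. Two substituents trade places across the link between these carbons. C12-H12 breaks and C11-H12 forms: the hydrogen goes one carbon over. C11-N9 breaks and C12-N9 forms: the nitroso group goes the opposite way. Tally: two bonds form and two bonds break. The reacting atoms C11, N9, C12 and H12 form a ring of four atoms at the transition state. In the product `C[CH2:11][C:12](C)(CN)[N:9]=O`, C11 is the methylene carbon of an ethyl group, and C12 holds four groups other than hydrogen: ethyl, methyl, aminomethyl and nitroso. The nitrogen-oxygen double bond, the amine and both methyl groups come through untouched. What is new at the end is a tertiary nitroso carbon where a secondary one stood. Neither drawn molecule has a ring. Bonds to hydrogen, counted off the starting drawing: ten on carbon, two on the amine nitrogen, twelve altogether.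

The second reaction starts from `C/[C:3](C[C:4](=O)[OH:1])=[CH:10]/N`, an enamine that is also a carboxylic acid. C3 and C10 share a double bond. C10 carries the amino group and one hydrogen. C3 carries a methyl group and a methylene group, and the methylene leads on to the acid carbon C4. C4 has its carbonyl oxygen and the hydroxyl oxygen O1. C4-C3 forms, and a ring closes. C4-O1 breaks and C10-O1 forms; O1 keeps its hydrogen, and the whole hydroxyl group travels from the acid carbon to the enamine carbon. C3-C10 drops to a single bond. Tally: two bonds form, one breaks, one changes its order. The reacting atoms C3, C4, O1 and C10 form a ring of four atoms at the transition state. The product `C[C:3]1([CH:10](N)[OH:1])C[C:4]1=O` is a cyclopropanone: its three-membered ring is made of C3, the methylene carbon and C4, with the carbonyl oxygen still on C4. Outside the ring, C3 bears its methyl group and C10, and C10 bears the amino group, the hydroxyl group and its hydrogen. The acid and the alkene are gone; a small-ring ketone and a carbon with both nitrogen and oxygen on it have appeared. Bonds to hydrogen in the starting drawing: six on carbon, two on nitrogen, one on oxygen, nine altogether, and each hydrogen sits on the same atom on both sides of the arrow.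

Side by side. Alike: each is one molecule turning into one isomer, each has four reacting atoms in a ring, each hands a heteroatom group from one carbon to another, and each carries a primary amine whose own bonds stay put. Unlike: the nitroso group is traded against a hydrogen, while the hydroxyl move is paired with a new carbon-carbon bond; the nitroso compound keeps every multiple bond, while the enamine acid gives up its carbon-carbon double bond; one chain stays open, the other ends with a ring; nitrogen migrates in one case, oxygen in the other.

On the hydrogen question, one or more of the bonds that form or break in the first reaction end at a hydrogen atom, in the second reaction none does; both start from one molecule and end as one.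

The level is ωB97M-V/def2-TZVP on geometries from B3LYP-D3(BJ)/def2-SVP in the gas phase throughout; each barrier is counted from the minimum at the reactant end of the path. A frequency calculation at B3LYP-D3(BJ)/def2-SVP gives the zero-point and thermal terms; the temperature is 298.15 K. From electronic energy to free energy, the first reaction's barrier in kcal/mol reads 78.6 (electronic energy), 74.7 (zero-point energy added), 74.4 (enthalpy), 75.3 (free energy, harmonic, 1 atm), 75.1 (free energy, low modes after Grimme, 1 M). From electronic energy to free energy, the second reaction's barrier in kcal/mol reads 77.5 (electronic energy), 75.3 (zero-point energy added), 74.8 (enthalpy), 76.5 (free energy, harmonic, 1 atm), 76.0 (free energy, low modes after Grimme, 1 M). Moving the standard state from 1 atm to 1 M leaves both free-energy barriers as they are: in each reaction one species goes in and one saddle point comes out. What is left of the last step once the standard state is set aside, about -0.2 in the first reaction and about -0.4 kcal/mol in the second, is the low modes' treatment after Grimme.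

Hydrogen swap next to hydroxyl shift, as computed: zero-point energy shifts the first reaction's barrier by -3.9 and the second reaction's by -2.2 kcal/mol; 1.7 kcal/mol lies between the two steps, and the lower one is the first reaction's. Twelve bonds to hydrogen in the nitroso amine, nine in the enamine acid, and the calculation finds that the first reaction has twelve modes above 2,500 cm-1 in the reactant and eleven at the saddle point; the second has nine and nine; in both the first count equals the number of bonds to hydrogen atoms. Bonds to hydrogen on one side, everything else on the other: of the two zero-point steps the modes above 2,500 cm-1 give -4.3 in the first reaction and +0.2 kcal/mol in the second, 4.5 kcal/mol apart, the lower in the first reaction; all other modes together give +0.4 in the first and -2.4 kcal/mol in the second. Set beside other computed pairs, as in 79 of 100 pairs of this kind, the reaction with a hydrogen among the atoms whose bonds form or break has the lower zero-point step. In the first reaction the bond to hydrogen that is being broken has lost its stiff stretch at the saddle point: that motion has become the way over the barrier; half a quantum of a stretch near 3,000 cm-1, some 4 kcal/mol, is no longer there to be paid. Placed among its computed relatives, the first reaction's zero-point step, -3.9 kcal/mol, lies between the first and the last tenth of the 830 reactions from one molecule, where a hydrogen goes from carbon to carbon: median -3.7, first and last tenth -5.2 and -2.7 kcal/mol. For the hydroxyl shift with ring closure, -2.2 kcal/mol is the second reaction's zero-point step; the 2,894 reactions from one molecule with no hydrogen among the atoms whose bonds form or break, whose changing bonds close a ring of four, have a median of -1.9, with the first tenth at -3.3 and the last at -0.8 kcal/mol: it lies between the two tenths. Back to the nitroso-hydrogen swap against the cyclopropanone closure: in the calculation the first reaction's barrier is the higher by 1.1 kcal/mol in electronic energy; in free energy (low modes after Grimme, 1 M) no more than 1.0 kcal/mol lies between the two.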